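On seeing the structures, the forecaster thought of an insertion that would have to run through one tight three-centre arrangement, with no helper to deliver the incoming carbon. The reaction is `[C-:2]#[O+:4].C[N:1](O)[C:3](N)=O>>C[N:1](O)[C:2](=[O:4])[C:3](N)=O`. As drawn, C2 is at the start bonded only to O4, and N1 carries a methyl group, a hydroxyl group and C3. In the product C2 stands between N1 and C3: N1-C2 forms, C2-C3 forms, and N1-C3 breaks. C3 keeps its amino group and its carbonyl oxygen throughout.

The forecaster reasoned that the lone pair on N1 would be shared with the neighbouring carbonyl group, and that N1-C3 should therefore be costly to sever. It thought that the hydroxyl group on N1 would weaken this sharing somewhat, so that N1 should be a little readier to release C3 and to bind C2. The forecaster judged the incoming molecule a feeble reaction partner whose multiple bond would have to be degraded. A bridging geometry was expected to be unavoidable. From all this the forecaster concluded that the barrier should be very high. The forecaster assumed an overall energy change near zero, and it reasoned that the transition state should then lie midway along the path. At that point N1-C2 was expected to be stretched beyond its final length, and N1-C3 was expected to be elongated but still present.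

Names come next: partner A is `[C-:2]#[O+:4]`, which bears C2 and O4, and partner B is `C[N:1](O)[C:3](N)=O`, which bears N1 and C3. The geometry of the saddle point is taken up bond by bond. Three of the four labelled atoms, N1, C2 and C3, form a ring there, and O4 stays outside it. The optimised structure has N1-C2 measuring 1.51 Å at the transition state, against N1-C2 measuring 1.34 Å at the product end of the path. The blind forecast of 1.75 Å for N1-C2 at the transition state came out 0.24 Å too long. The bond to be severed starts with N1-C3 measuring 1.41 Å at the reactant end of the path, and the saddle point shows N1-C3 measuring 1.86 Å at the transition state. On this distance, the forecast of 1.98 Å for N1-C3 came out 0.12 Å too long, which counts as a hit. The third side of the ring appears with C2-C3 measuring 2.01 Å.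

How far have the bonds come at this point? For what follows, the charges are IAO charges and the bond orders are of Wiberg's kind, in the IAO basis, at B3LYP-D3(BJ)/def2-SVP. In these terms, N1-C2 stands at 71% of its change in bond order at the transition state, and N1-C3 stands at 59% of its change in bond order. For the remaining new bond, C2-C3 stands at 38% of its change in bond order. On average the three forming and breaking bonds stand at 56% of their change in bond order. As to where the saddle point lies, the blind forecast that the transition state would be central holds: the saddle point is central.

The height of the barrier remains. By convention, barriers are counted from the separated molecules; unless something else is named they are given in electronic energy, in the gas phase, at ωB97M-V/def2-TZVP//B3LYP-D3(BJ)/def2-SVP. Where does the cost arise? The calculation finds 51.0 kcal/mol of electronic energy to distort partner B into its transition-state shape at B3LYP-D3(BJ)/def2-SVP in the gas phase. Beside it stands 9.3 kcal/mol of electronic energy to distort partner A into its transition-state shape at B3LYP-D3(BJ)/def2-SVP in the gas phase. Set against both is an electronic interaction energy of -4.0 kcal/mol between the two distorted partners at the transition state at B3LYP-D3(BJ)/def2-SVP in the gas phase. The geometry level itself yields a barrier in electronic energy above the separated molecules at B3LYP-D3(BJ)/def2-SVP in the gas phase that comes to 56.4 kcal/mol. The single-point energy on that geometry gives a barrier in electronic energy above the separated molecules at ωB97M-V/def2-TZVP//B3LYP-D3(BJ)/def2-SVP in the gas phase that comes to 65.0 kcal/mol. The blind forecast of 58.0 kcal/mol for the barrier in electronic energy above the separated molecules at ωB97M-V/def2-TZVP//B3LYP-D3(BJ)/def2-SVP in the gas phase came out 7.0 kcal/mol too low.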